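The four-membered ring of the β-lactone `CC(C)(C)[C@@H:1]1[CH2:4][C:6](=O)[O:2]1` holds C1, C4, C6 and O2. C1 carries a tert-butyl group and one hydrogen, and it is bonded to the ring oxygen O2 and to the methylene carbon C4. C6 is the carbonyl carbon, set between C4 and O2, so the ring contains an ester group. Two bonds break in this step, C4-C1 and O2-C6. C1-O2 rises to a double bond in the aldehyde `CC(C)(C)C=O`, and C4-C6 rises to a double bond in ketene, `C=C=O`.

The forecaster reasoned that two strong bonds would stretch simultaneously with poor orbital overlap. It expected the alkyl group on C1 to lower the barrier slightly. For the overall energy, the forecaster reasoned that ketene would be a high-energy fragment and that the loss of the ester unit would be costly. It expected the two new double bonds and the opening of the ring to leave the reaction uphill in electronic energy.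

As for the numbers, energies are given in electronic energy at ωB97M-V/def2-TZVP//B3LYP-D3(BJ)/def2-SVP in the gas phase, unless something else is named, and a barrier is counted from the reactant at its lowest located minimum. The calculation gives a barrier of 56.5 kcal/mol in electronic energy above the reactant at its lowest located minimum at ωB97M-V/def2-TZVP//B3LYP-D3(BJ)/def2-SVP in the gas phase. The blind forecast of 46.0 kcal/mol for the barrier in electronic energy above the reactant at its lowest located minimum at ωB97M-V/def2-TZVP//B3LYP-D3(BJ)/def2-SVP in the gas phase came out 10.5 kcal/mol too low.

The bare electronic energy is the first kind of energy on the way to a thermal quantity. With the vibrational ground state counted in, the step has a barrier of 53.3 kcal/mol in electronic energy with zero-point energy above the reactant at its lowest located minimum at ωB97M-V/def2-TZVP//B3LYP-D3(BJ)/def2-SVP in the gas phase. The enthalpy of activation is the enthalpy of the transition state minus that of the reactant, with zero-point and thermal energy included in both. For this quantity the step shows a barrier of 53.8 kcal/mol in enthalpy above the reactant at its lowest located minimum at ωB97M-V/def2-TZVP//B3LYP-D3(BJ)/def2-SVP in the gas phase. The next entry is a barrier of 52.5 kcal/mol in free energy (harmonic, 1 atm) above the reactant at its lowest located minimum at ωB97M-V/def2-TZVP//B3LYP-D3(BJ)/def2-SVP in the gas phase. A new standard state yields a barrier of 52.5 kcal/mol in free energy (harmonic, 1 M) above the reactant at its lowest located minimum at ωB97M-V/def2-TZVP//B3LYP-D3(BJ)/def2-SVP in the gas phase. The treatment of the low modes brings a barrier of 52.7 kcal/mol in free energy (low modes after Grimme, 1 atm) above the reactant at its lowest located minimum at ωB97M-V/def2-TZVP//B3LYP-D3(BJ)/def2-SVP in the gas phase. Both settings combined yield a barrier of 52.7 kcal/mol in free energy (low modes after Grimme, 1 M) above the reactant at its lowest located minimum at ωB97M-V/def2-TZVP//B3LYP-D3(BJ)/def2-SVP in the gas phase.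

The starting point of the count is the remaining question. One molecule enters this step, and the path has an end of its own on that side, from which the calculation reports a barrier of 56.5 kcal/mol in electronic energy above the minimum at the reactant end of the path at ωB97M-V/def2-TZVP//B3LYP-D3(BJ)/def2-SVP in the gas phase.

The two fragments, once apart and relaxed, complete the energy profile with a 31.7 kcal/mol reaction energy in electronic energy between the separate, relaxed molecules of the two sides at ωB97M-V/def2-TZVP//B3LYP-D3(BJ)/def2-SVP in the gas phase. The blind forecast of 14.0 kcal/mol for the reaction energy in electronic energy between the separate, relaxed molecules of the two sides at ωB97M-V/def2-TZVP//B3LYP-D3(BJ)/def2-SVP in the gas phase came out 17.7 kcal/mol too low.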